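`C[C:7]1(C)[CH:2]=[CH:1][C:9](c2ccccc2F)=[CH:5][S:4]1>>C[C:7](C)=[CH:2]/[CH:1]=[C:9](/c1ccccc1F)[CH:5]=[S:4]`

`CC[C:9]1=[CH:5][S:4][C:7](C)(C)[CH:2]=[CH:1]1>>CC/[C:9]([CH:5]=[S:4])=[CH:1]/[CH:2]=[C:7](C)C`

Taken from left to right as drawn, the one reaction is a six-electron ring opening of a 2H-thiopyran, in which the bond from sulfur to the saturated ring carbon breaks, to an open-chain thiocarbonyl compound with a cis middle double bond and so is the other.

The 2-fluorophenyl member and the ethyl member share a left-hand side built on a six-membered ring with one sulfur atom and a saturated carbon that carries two methyl groups, and each has an open chain on its right-hand side. On the left-hand side of each, the ring atoms run in the order S4, C5, C9, C1, C2, C7, with C7 as the saturated carbon. On the right-hand side the same atoms form a chain in that order, with S4 at one end. The S4-C7 bond breaks, and the right-hand side joins no pair of atoms that the left-hand side leaves unjoined. S4-C5 rises to a double bond, C1-C9 rises to a double bond, and C7-C2 rises to a double bond. C9-C5 drops to a single bond, and C2-C1 drops to a single bond. The one group changed is the substituent on C9: a 2-fluorophenyl group in the 2-fluorophenyl member, an ethyl group in the ethyl member. On each side the group is bound directly to C9, an atom whose bonds to C5 and C1 both change. C5 stands between C9 and S4, and C1 and C2 stand between C9 and C7. The fluorine atom sits on the aryl carbon next to the one bound to C9.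

The four numbers rest on the structures optimised in the gas phase; either member's reaction energy is a difference between the reactant and the product, each at its lowest located minimum: right-hand side less left-hand side; the level B3LYP-D3(BJ)/def2-SVP and electronic energy are common to the four reaction energies; lower means more negative or less positive, and a lower member is named only where the two differ by more than 1.0 kcal/mol. The reaction energies in the gas phase are 13.5 kcal/mol (the 2-fluorophenyl member) and 10.5 kcal/mol (the ethyl member): a difference of 3.0 kcal/mol, and the ethyl member lies lower. In a conductor-like polarizable continuum model of toluene the 2-fluorophenyl member shows a reaction energy of 11.9 kcal/mol, the ethyl member one of 9.6 kcal/mol; the difference comes to 2.3 kcal/mol, and the lower value belongs to the ethyl member. The difference, the ethyl member's reaction energy less the 2-fluorophenyl member's, is itself a reaction energy: that of a formal exchange, the ethyl member's reaction run forwards and the 2-fluorophenyl member's run backwards. Putting the conductor-like model of toluene in place of the gas phase shifts the 2-fluorophenyl member's reaction energy by -1.6 kcal/mol and the ethyl member's by -0.9 kcal/mol; the difference between the two changes by 0.7 kcal/mol, from -3.0 kcal/mol to -2.3 kcal/mol. The count for this class covers 222 pairs built from 205 reactions: one reaction energy shifts by 0.7 kcal/mol and a pair's difference by 0.3 kcal/mol (median sizes); in eight pairs out of ten the difference changes by 0.6 kcal/mol at most; a lower member can be named in the gas phase in 181 pairs: in the conductor-like model of toluene the same member is lower in 177, the other in none, and the call is too close in 4; that count includes this pair. In the case of one more pair from this class, no correction is applied: the difference in the gas phase is taken over in the conductor-like model of toluene, and eight times out of ten that misses by 0.6 kcal/mol or less; the lower member stays the lower in 177 of 181 pairs that can be ranked; for a single reaction energy the median shift is 0.7 kcal/mol, two times the difference's 0.3 kcal/mol or more; the 0.6 kcal/mol reflects how the differences scatter, not how accurate the continuum model is. In this pair the difference changes by 0.7 kcal/mol, outside the rule's 0.6 kcal/mol; in the gas phase as in the conductor-like model of toluene, the lower reaction energy belongs to the ethyl member.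

How often such an estimate holds was counted on some computed cases of the class; for further cases it may hold less often.

The gas-phase reaction energies are better taken from ωB97M-V/def2-TZVP, which on the same geometries gives +18.7 kcal/mol for the 2-fluorophenyl member and +17.5 kcal/mol for the ethyl member. In toluene, by the same solvent shifts as above, they become +17.1 kcal/mol for the 2-fluorophenyl member and +16.6 kcal/mol for the ethyl member, so there the two reaction energies are too close to rank.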